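I start from the drawing: `C/[CH:6]=[CH:8]/[CH:4]=[CH:5]/Cl.Fc1ccc(C[CH:7]=[O:1])cc1>>C[C@H:6]1[CH:8]=[CH:4][C@@H:5](Cl)[O:1][C@@H:7]1Cc1ccc(F)cc1`. Chlorine sits on C5. A methyl group sits on C6. C7 is the aldehyde carbon, double-bonded to O1, and it carries a methylene that leads to a para-fluorophenyl ring. Those are the groups at the reacting atoms.

Which bonds must change? C6-C7 forms. C5-O1 forms. A ring of six atoms closes, with O1 as its one oxygen. C7-O1 drops to a single bond. C6-C8 drops to a single bond, and so does C4-C5. C8-C4 rises to a double bond.

The step drawn here, read from left to right, is a hetero-Diels-Alder reaction of a diene with a heterodienophile. The saddle point on this path is the exo one.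

Before any number, I retell what a forecaster made of these structures. The forecaster reasoned that an aldehyde with no Lewis acid and no strongly withdrawing group would be a reluctant partner. It reasoned that substituents on both diene termini would raise the barrier. Those termini would have to pyramidalize while carrying their groups. The forecaster argued that trading two pi bonds for two sigma bonds should release energy. It expected the lost carbonyl pi bond to hold that gain back. It also expected a ring with chlorine and oxygen on one carbon to hold the gain back.

Now I need energies. Unless something else is named, barriers are counted from the separated molecules and given in electronic energy, in the gas phase, at ωB97M-V/def2-TZVP//B3LYP-D3(BJ)/def2-SVP.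

I begin with the bare electronic energy. The calculation arrives at a barrier that comes to 24.2 kcal/mol in electronic energy above the separated molecules at ωB97M-V/def2-TZVP//B3LYP-D3(BJ)/def2-SVP in the gas phase. The blind forecast of 28.0 kcal/mol for the barrier in electronic energy above the separated molecules at ωB97M-V/def2-TZVP//B3LYP-D3(BJ)/def2-SVP in the gas phase turned out 3.8 kcal/mol too high.

That is one saddle point. I keep it fixed and change only the bookkeeping, one kind of energy at a time. Zero-point energy comes in next, and I write down a barrier that comes to 26.4 kcal/mol in electronic energy with zero-point energy above the separated molecules at ωB97M-V/def2-TZVP//B3LYP-D3(BJ)/def2-SVP in the gas phase. Enthalpy is my next stop, with a barrier that comes to 25.3 kcal/mol in enthalpy above the separated molecules at ωB97M-V/def2-TZVP//B3LYP-D3(BJ)/def2-SVP in the gas phase.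

The free energy of activation is the free-energy difference between the transition state and the starting point, the quantity that enters the rate constant in transition-state theory. The harmonic treatment brings a barrier that comes to 41.1 kcal/mol in free energy (harmonic, 1 atm) above the separated molecules at ωB97M-V/def2-TZVP//B3LYP-D3(BJ)/def2-SVP in the gas phase. Treating the low modes after Grimme, I note a barrier that comes to 41.5 kcal/mol in free energy (low modes after Grimme, 1 atm) above the separated molecules at ωB97M-V/def2-TZVP//B3LYP-D3(BJ)/def2-SVP in the gas phase. Now I change the standard state. The harmonic treatment there brings a barrier that comes to 39.2 kcal/mol in free energy (harmonic, 1 M) above the separated molecules at ωB97M-V/def2-TZVP//B3LYP-D3(BJ)/def2-SVP in the gas phase. The Grimme treatment there leaves a barrier that comes to 39.6 kcal/mol in free energy (low modes after Grimme, 1 M) above the separated molecules at ωB97M-V/def2-TZVP//B3LYP-D3(BJ)/def2-SVP in the gas phase.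

One question remains on the barrier: where does the count start? So far I have counted from the separated molecules. The other starting point is the complex of the two partners. From there I find a barrier that comes to 26.8 kcal/mol in electronic energy above the complex of the two partners at ωB97M-V/def2-TZVP//B3LYP-D3(BJ)/def2-SVP in the gas phase. The harmonic free energy from that same complex is a barrier that comes to 31.5 kcal/mol in free energy (harmonic, 1 atm) above the complex of the two partners at ωB97M-V/def2-TZVP//B3LYP-D3(BJ)/def2-SVP in the gas phase.

Where does the step lead? The geometry level has a reaction energy of -26.6 kcal/mol in electronic energy between the minima at the two ends of the path at B3LYP-D3(BJ)/def2-SVP in the gas phase. The path has a reaction energy of -29.5 kcal/mol in electronic energy between the minima at the two ends of the path at ωB97M-V/def2-TZVP//B3LYP-D3(BJ)/def2-SVP in the gas phase. The two sides have a reaction energy of -32.1 kcal/mol in electronic energy between the separate, relaxed molecules of the two sides at ωB97M-V/def2-TZVP//B3LYP-D3(BJ)/def2-SVP in the gas phase. The blind forecast of -20.0 kcal/mol for the reaction energy in electronic energy between the separate, relaxed molecules of the two sides at ωB97M-V/def2-TZVP//B3LYP-D3(BJ)/def2-SVP in the gas phase turned out 12.1 kcal/mol too high.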